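`N#C[C:8]1=[C:5](C#N)[C@@:11]2(c3c(F)c(F)c(F)c(F)c3F)[CH:3]=[CH:7][C@@H:1]1[CH2:4][CH2:10]2`

Look at the cage and at what sits on it, and leave the energies aside for a moment. C11 carries the pentafluorophenyl group, and its neighbour C5 carries a cyano group. C8 carries the second cyano group, is joined to C5 by a double bond and is bonded to C1, which bears a hydrogen. C3 and C7 share the other double bond. Two methylene carbons, C4 and C10, bridge C1 and C11. Written out, the step is `N#C[C:8]1=[C:5](C#N)[C@@:11]2(c3c(F)c(F)c(F)c(F)c3F)[CH:3]=[CH:7][C@@H:1]1[CH2:4][CH2:10]2>>N#C[c:8]1[c:5](C#N)[c:11](-c2c(F)c(F)c(F)c(F)c2F)[cH:3][cH:7][cH:1]1.[CH2:4]=[CH2:10]`. The step drawn here, read from left to right, is a retro-Diels-Alder loss of an alkene from a bicyclooctadiene to an arene.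

Which bonds must go? C11-C10 breaks and C1-C4 breaks, and C4-C10 rises to a double bond. C4 and C10 leave as `C=C`, and the ring through C1, C8, C5, C11, C3 and C7 remains as the arene ring.

What would you guess from the drawing alone? The forecaster reasoned that forming the arene ring would drive the step. It argued that both cyano groups and the pentafluorophenyl group would become conjugated with the new ring. The forecaster expected a clearly downhill step. It reasoned that the two breaking bonds would be stretched at the saddle point while the new ring would be only partly developed. It thought the cyano groups and the pentafluorophenyl group should ease the climb somewhat.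

So how high is the climb? Barriers are counted from the reactant at its lowest located minimum; unless something else is named they are given in electronic energy, in the gas phase, at ωB97M-V/def2-TZVP//B3LYP-D3(BJ)/def2-SVP. For this cage the calculation finds a barrier of 36.2 kcal/mol in electronic energy above the reactant at its lowest located minimum at ωB97M-V/def2-TZVP//B3LYP-D3(BJ)/def2-SVP in the gas phase. As to the height of the saddle point, the blind forecast of 33.0 kcal/mol for the barrier in electronic energy above the reactant at its lowest located minimum at ωB97M-V/def2-TZVP//B3LYP-D3(BJ)/def2-SVP in the gas phase lies 3.2 kcal/mol under the calculated value.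

Now keep the structures and change the method, and see what you get. With the saddle point and the minima on both sides kept as optimised at B3LYP-D3(BJ)/def2-SVP, the barrier in electronic energy above the reactant at its lowest located minimum in the gas phase comes to 28.6 kcal/mol at B3LYP-D3(BJ)/def2-SVP, 34.2 kcal/mol at M06-2X/6-31G(d), 32.7 kcal/mol at M06-2X/def2-TZVP, 36.0 kcal/mol at ωB97X-D/def2-TZVP and 36.2 kcal/mol at ωB97M-V/def2-TZVP. Start from the level of the geometry itself, and going from B3LYP-D3(BJ)/def2-SVP to M06-2X/6-31G(d)//B3LYP-D3(BJ)/def2-SVP, in electronic energy in the gas phase, raises the barrier, counted from the reactant at its lowest located minimum, by 5.6 kcal/mol. In the same way, going from B3LYP-D3(BJ)/def2-SVP to M06-2X/def2-TZVP//B3LYP-D3(BJ)/def2-SVP, in electronic energy in the gas phase, raises the barrier, counted from the reactant at its lowest located minimum, by 4.1 kcal/mol. For the third comparison, going from B3LYP-D3(BJ)/def2-SVP to ωB97X-D/def2-TZVP//B3LYP-D3(BJ)/def2-SVP, in electronic energy in the gas phase, raises the barrier, counted from the reactant at its lowest located minimum, by 7.4 kcal/mol.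

And what of a medium around the molecule? Take the four cases in turn. To begin with, going from the gas phase to a conductor-like polarizable continuum model of acetonitrile at B3LYP-D3(BJ)/def2-SVP, in electronic energy, moves the barrier, counted from the reactant at its lowest located minimum, by 0.8 kcal/mol, which counts as about the same. Next, going from the gas phase to the SMD (solvation model based on density) continuum model of acetonitrile at B3LYP-D3(BJ)/def2-SVP, in electronic energy, moves the barrier, counted from the reactant at its lowest located minimum, by 0.3 kcal/mol, which counts as about the same. Then going from the gas phase to a conductor-like polarizable continuum model of toluene at B3LYP-D3(BJ)/def2-SVP, in electronic energy, moves the barrier, counted from the reactant at its lowest located minimum, by 0.4 kcal/mol, which counts as about the same. For the fourth case, going from the gas phase to the SMD (solvation model based on density) continuum model of toluene at B3LYP-D3(BJ)/def2-SVP, in electronic energy, moves the barrier, counted from the reactant at its lowest located minimum, by 0.1 kcal/mol, which counts as about the same.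

Where does the step lead you? The path ends with a reaction energy of -4.0 kcal/mol in electronic energy between the minima at the two ends of the path at ωB97M-V/def2-TZVP//B3LYP-D3(BJ)/def2-SVP in the gas phase. The same path shows a reaction energy of -8.3 kcal/mol in electronic energy between the minima at the two ends of the path at B3LYP-D3(BJ)/def2-SVP in the gas phase. The step has a reaction energy of 2.9 kcal/mol in electronic energy between the separate, relaxed molecules of the two sides at ωB97M-V/def2-TZVP//B3LYP-D3(BJ)/def2-SVP in the gas phase. The blind forecast of -16.0 kcal/mol for the reaction energy in electronic energy between the separate, relaxed molecules of the two sides at ωB97M-V/def2-TZVP//B3LYP-D3(BJ)/def2-SVP in the gas phase lies 18.9 kcal/mol under the calculated value.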